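`Br[C:8]#[N+:5][O-:3].CO[C@H](C)[CH:9]=[O:7]`

Which number is really "the barrier" of this step, when several are quoted for one and the same saddle point?

Begin with the ring of atoms in which the bonds change: C8, N5, O3, C9 and O7, five atoms in all. Trace them through the reaction: `Br[C:8]#[N+:5][O-:3].CO[C@H](C)[CH:9]=[O:7]>>CO[C@H](C)[C@H:9]1[O:3][N:5]=[C:8](Br)[O:7]1`. The step drawn here, read from left to right, is a 1,3-dipolar cycloaddition of a nitrile oxide to a carbonyl group. Two bonds form, C8-O7 and O3-C9, and these two close the ring. O7-C9 drops to a single bond, and C8-N5, a triple bond on the left, stands as a double bond on the right. C8 keeps its bromine, and C9 keeps its hydrogen and the side chain with the methoxy group.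

Three questions are open now. How high is the saddle point above the two molecules? How far does that figure move from one kind of energy to the next? And where does the step end?

We begin with the bare energy: what follows is electronic energy at ωB97M-V/def2-TZVP on geometries from B3LYP-D3(BJ)/def2-SVP in the gas phase, with each barrier counted from the separated molecules, wherever nothing else is named. On that footing the step has a barrier that comes to 10.2 kcal/mol in electronic energy above the separated molecules at ωB97M-V/def2-TZVP//B3LYP-D3(BJ)/def2-SVP in the gas phase.

Zero-point energy is the next kind to bring in, and with it the step has a barrier that comes to 11.3 kcal/mol in electronic energy with zero-point energy above the separated molecules at ωB97M-V/def2-TZVP//B3LYP-D3(BJ)/def2-SVP in the gas phase. Going from electronic energy to electronic energy with zero-point energy at B3LYP-D3(BJ)/def2-SVP in the gas phase raises the barrier, counted from the separated molecules, by 1.1 kcal/mol.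

Now take the thermal terms, beginning with enthalpy, where the step has a barrier that comes to 10.3 kcal/mol in enthalpy above the separated molecules at ωB97M-V/def2-TZVP//B3LYP-D3(BJ)/def2-SVP in the gas phase. Going from electronic energy to enthalpy at B3LYP-D3(BJ)/def2-SVP in the gas phase moves the barrier, counted from the separated molecules, by 0.1 kcal/mol: the two values count as about the same.

Free energy is the next kind, and there the step has a barrier that comes to 23.5 kcal/mol in free energy (harmonic, 1 atm) above the separated molecules at ωB97M-V/def2-TZVP//B3LYP-D3(BJ)/def2-SVP in the gas phase. Going from electronic energy to free energy (harmonic, 1 atm) at B3LYP-D3(BJ)/def2-SVP in the gas phase raises the barrier, counted from the separated molecules, by 13.3 kcal/mol.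

Those vibrations can also be handled in another way. In the treatment after Grimme, each vibration's entropy lies between that of a harmonic oscillator and that of a free rotor, the softer the vibration, the closer to the rotor, while zero-point energy and enthalpy stay harmonic. With that treatment the step has a barrier that comes to 23.6 kcal/mol in free energy (low modes after Grimme, 1 atm) above the separated molecules at ωB97M-V/def2-TZVP//B3LYP-D3(BJ)/def2-SVP in the gas phase.

The standard state is the last choice to make. Taken with harmonic vibrations, the new standard state gives a barrier that comes to 21.6 kcal/mol in free energy (harmonic, 1 M) above the separated molecules at ωB97M-V/def2-TZVP//B3LYP-D3(BJ)/def2-SVP in the gas phase. Going from electronic energy to free energy (harmonic, 1 M) at B3LYP-D3(BJ)/def2-SVP in the gas phase raises the barrier, counted from the separated molecules, by 11.4 kcal/mol. Taken with the Grimme treatment, it gives a barrier that comes to 21.7 kcal/mol in free energy (low modes after Grimme, 1 M) above the separated molecules at ωB97M-V/def2-TZVP//B3LYP-D3(BJ)/def2-SVP in the gas phase.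

That leaves the end of the path, the ring as drawn on the right.

The step has a -41.4 kcal/mol reaction energy in electronic energy between the minima at the two ends of the path at ωB97M-V/def2-TZVP//B3LYP-D3(BJ)/def2-SVP in the gas phase.

The calculation also finds a -32.4 kcal/mol reaction energy in electronic energy between the minima at the two ends of the path at B3LYP-D3(BJ)/def2-SVP in the gas phase.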